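The bromo member: `C[B:6](C)[C@H:9]1[CH:5]=[CH:8][CH:4]=[C:7]1Br>>C[B:6](C)[C@@H:5]1[CH:9]=[C:7](Br)[CH:4]=[CH:8]1`

The 2-furyl member: `C[B:6](C)[C@@H:9]1[CH:5]=[CH:8][CH:4]=[C:7]1c1ccco1>>C[B:6](C)[C@H:5]1[CH:9]=[C:7](c2ccco2)[CH:4]=[CH:8]1`

The two reactions shown share their class: either one, taken from left to right as drawn, is a [1,5]-sigmatropic shift of a boryl group around a cyclopentadiene ring.

One thing separates the two structures: C7 carries a bromine atom in the bromo member and a 2-furyl ring in the 2-furyl member. On the left-hand side of each reaction stands a five-membered carbon ring with a dimethylboryl group on C9. On the right-hand side stands an isomer of that molecule, with the dimethylboryl group on C5. The same bonds change in both members. B6-C5 is new on the right-hand side, and B6-C9 is gone. C9-C7 and C8-C4 rise to double bonds, while C5-C8 and C4-C7 drop to single bonds. The changed group stands on C7 on both sides, and C7 is itself an atom whose bonds change, as the shared end of C9-C7 and C4-C7. On the left-hand side, C7 is bonded directly to C9, which carries boron, so the group stands next to the boron-bearing carbon. On the right-hand side, boron is on C5 and C9 stands between C7 and C5, so the group's carbon is two ring bonds from the boron-bearing carbon.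

The level B3LYP-D3(BJ)/def2-SVP and the gas phase are common to the four reaction energies; one definition serves both members: right-hand side less left-hand side, taken between the reactant and the product, each at its lowest located minimum; the same structures, optimised at B3LYP-D3(BJ)/def2-SVP, are used for both kinds of energy, and the harmonic frequencies come from that level; lower means further towards the negative; at 1.0 kcal/mol or less apart, two reaction energies are too close to call; zero-point correction means adding, for each molecule, the energy that its harmonic vibrations keep at absolute zero.

Taken in electronic energy, the reaction energy is 1.3 kcal/mol in the bromo member's case and 2.3 kcal/mol in the 2-furyl member's; the two differ by 1.0 kcal/mol: too close to call.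

In the zero-point-corrected energy the bromo member shows a reaction energy of 1.2 kcal/mol, the 2-furyl member one of 2.5 kcal/mol, so that the bromo member lies 1.3 kcal/mol lower.

On paper, the 2-furyl member's reaction forwards and the bromo member's backwards add up to an exchange, whose energy is the 2-furyl member's reaction energy less the bromo member's.

The shifts from electronic energy to the zero-point-corrected energy are -0.1 kcal/mol (the bromo member) and +0.2 kcal/mol (the 2-furyl member); that takes the difference from +1.0 kcal/mol to +1.3 kcal/mol: a change of 0.3 kcal/mol.

For 65 pairs from 50 reactions of the class, by size, reaction energies shift by 0.1 kcal/mol in the median and differences change by 0.1 kcal/mol; eight in ten differences change by no more than 0.3 kcal/mol; for the 47 pairs that can be ranked in electronic energy, the ranking in the zero-point-corrected energy is the same in 47, reversed in none and too close to call in none; this pair was itself counted.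

Given a further pair from this class, the difference in electronic energy is kept as the estimate in the zero-point-corrected energy, with 0.3 kcal/mol either way covering eight cases out of ten; the lower member stays the lower in 47 of 47 pairs that can be ranked; for a single reaction energy the median shift, 0.1 kcal/mol, is not above the 0.1 kcal/mol by which a difference changes; what is measured is the change of the kind of energy, not the error of the harmonic treatment.

Carried over unchanged, this pair's difference would be off by 0.3 kcal/mol, within the 0.3 kcal/mol allowed; and a ranking is possible in the zero-point-corrected energy (the bromo member lower) but not in electronic energy.

How often such an estimate holds was counted on some computed cases of the class; for further cases it may hold less often.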